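Take a pencil and look at what is drawn. On the diene `[CH2:7]=[CH:1]/[CH:3]=[CH:2]/F` a fluorine sits on C2, one end of the diene, while C2 in `C=CC=C` is a plain methylene end. Both dienes meet the same aldehyde, `CN(C)C(=O)C[CH:9]=[O:5]`, whose carbonyl carbon C9 carries a methylene linked to the dimethylamide group. Here is the fluoro reaction as drawn: `F/[CH:2]=[CH:3]/[CH:1]=[CH2:7].CN(C)C(=O)C[CH:9]=[O:5]>>CN(C)C(=O)C[C@@H:9]1[C@H:2](F)[CH:3]=[CH:1][CH2:7][O:5]1`. What has to happen? C2-C9 forms and C7-O5 forms, so a ring of six atoms closes through C9, C2, C3, C1, C7 and O5. C9-O5, C2-C3 and C1-C7 drop to single bonds, and C3-C1 rises to a double bond. The group that varies stands on C2, an atom that gains a new bond.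

What would you say from the structures alone? The forecaster reasoned that fluorine would pull two ways. Its inductive withdrawal would lower the filled orbitals of the diene and slow the attack on the carbonyl. Its lone pairs should donate into the diene, and the forecaster took this to enlarge the coefficient at C2, which is probably mistaken, as such donation tends to polarise the highest filled orbital toward the far end, C7. The forecaster argued that a carbon bearing fluorine would prefer to be pyramidal, so bending C2 toward a tetrahedral shape should cost less. The forecaster expected these last two effects to outweigh the inductive penalty, which would give the fluoro member the lower barrier. The forecaster guessed a size for that gap as well.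

Here the level is ωB97M-V/def2-TZVP//B3LYP-D3(BJ)/def2-SVP in the gas phase, energies are told in electronic energy and a barrier is measured from the separated molecules, save where something else is named. The blind forecast that the fluoro member would have the lower barrier holds: the barrier in electronic energy above the separated molecules at ωB97M-V/def2-TZVP//B3LYP-D3(BJ)/def2-SVP in the gas phase for the fluoro member, 23.8 kcal/mol, is lower than that for the hydrogen member, 25.0 kcal/mol. How wide is the gap between the members? The barrier in electronic energy above the separated molecules at ωB97M-V/def2-TZVP//B3LYP-D3(BJ)/def2-SVP in the gas phase of the fluoro member lies 1.2 kcal/mol below that of the hydrogen member. The blind forecast of 1.5 kcal/mol for the gap by which the fluoro member would lie below the other, both barriers taken in electronic energy above the separated molecules at ωB97M-V/def2-TZVP//B3LYP-D3(BJ)/def2-SVP in the gas phase, came out 0.3 kcal/mol too large, which counts as a hit.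

Now go to the transition states, where in both members the reacting atoms form a ring of six atoms, endo. First fix the meaning of two terms: the bond orders are of Wiberg's kind, in the IAO basis and the charges are IAO charges, at B3LYP-D3(BJ)/def2-SVP. The fluorine sits on C2. The next bond to ask about is C2-C9, and then C7-O5. C2-C9 is further along than C7-O5 at the transition state of the fluoro member. Where on the path do the saddle points stand? The transition state is central in both members. And member against member? The two members are about the same in the share of its change in bond order that C2-C9 has made, the share of its change in bond order that C7-O5 has made, the charge on C7, the charge on C9 and the charge on O5, all at the transition state. That leaves the atom that carries the change, C2. The charge on C2 at the transition state of the fluoro member, 0.14 e, is more positive than that at the transition state of the hydrogen member, -0.28 e.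

Where does the step end? The products are `CN(C)C(=O)C[C@H]1OCC=C[C@H]1F` and `CN(C)C(=O)C[C@@H]1CC=CCO1`. The reaction energy in electronic energy between the separate, relaxed molecules of the two sides at ωB97M-V/def2-TZVP//B3LYP-D3(BJ)/def2-SVP in the gas phase for the fluoro member, -30.2 kcal/mol, is lower than that for the hydrogen member, -28.2 kcal/mol. Finally, go back to the barriers with the energies of the geometry optimisation: the barrier in electronic energy above the separated molecules at B3LYP-D3(BJ)/def2-SVP in the gas phase for the fluoro member, 17.1 kcal/mol, is lower than that for the hydrogen member, 19.7 kcal/mol.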